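Two bonds have to be made and two broken in `[CH3:4][OH:1].Clc1cccc([N:3]=[CH2:6])c1>>[CH2:4]=[O:1].Clc1cccc([NH:3][CH3:6])c1`: H4-C6 and H1-N3 are the new ones, H4-C4 and O1-H1 the ones lost. The step drawn here, read from left to right, is an uncatalysed transfer of two hydrogens from an alcohol to an imine. The alcohol is methanol, `[CH3:4][OH:1]`: C4 carries O1 and three hydrogens, H4 among them, and O1 carries H1. The imine is `[CH2:6]=[N:3]c1cccc(Cl)c1`, with C6 and N3 joined by a double bond. C6 is a bare methylene end with two hydrogens on it. N3 carries a six-membered benzene ring, and a chlorine stands on that ring meta to the carbon bonded to N3. The two hydrogens to be moved sit on neighbouring atoms, O1 and C4, and the two atoms taking them up, N3 and C6, are neighbours as well. C4-O1 rises to a double bond, and C6-N3 drops to a single bond. The products are formaldehyde, `[CH2:4]=[O:1]`, and the amine `[CH3:6][NH:3]c1cccc(Cl)c1`, where N3 now bears the former H1 beside the ring and C6, and C6 has become a methyl group that holds the former H4. On geometries from B3LYP-D3(BJ)/def2-SVP throughout: electronic energies in the gas phase, with barriers from the separated molecules. 21.8 kcal/mol at B3LYP/def2-SVP, 17.1 kcal/mol at B3LYP-D3(BJ)/def2-SVP: this step's barrier moves by -4.7 kcal/mol between the two. The 92 steps of its class computed alike show -6.3 kcal/mol in the median for that change, eight of ten between -7.8 kcal/mol and -5.1 kcal/mol: this step lies over the upper end of that span. The barrier at B3LYP-D3(BJ)/def2-SVP of a next step computed alike is estimated by its barrier at B3LYP/def2-SVP with the class's median added, give or take 1.5 kcal/mol: of the steps counted, eight of ten or more bear that out. This step's own two misses: 4.7 kcal/mol with nothing added, 1.6 kcal/mol with the median added (15.5 kcal/mol against 17.1 kcal/mol); the second is outside the allowance. The 92 steps counted include this step. On the same geometries the more reliable ωB97M-V/def2-TZVP gives this step a barrier of 28.8 kcal/mol.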